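What could the forecaster see? The structures and the bonds that change. What could it not see? Any number of the calculation. I begin from the same drawing: `[C@@H](CC(=O)O)(NC(C)=O)/[CH:10]=[N:3]/c1ccc(cc1)F.[N:5]1(CCC[C@H]1[C:1]([OH:2])=O)[C:7]1CCCC[CH:11]=1>>C1CC[C@H:11]([C@@H:10]([C@@H](NC(C)=O)CC(=O)O)[NH:3]c2ccc(F)cc2)/[C:7](C1)=[N+:5]1/CCC[C@H]1[C:1]([O-:2])=O`

The step is an addition of a proline enamine to an imine.

I read the reactants. The substrate has a double bond between C10 and N3. The cyclohexanone proline enamine has a double bond between C7 and C11, and N5 sits on C7. Its acid group holds H2 on O2. Now the product. C10-C11 is a new bond, and the former H2 sits on N3. It carries a positive charge on N5 and a negative charge on O2. I fix my list. C10-C11 forms, N3-H2 forms, and H2-O2 breaks. C7-C11 becomes single. N5-C7 becomes double. C10-N3 becomes a single bond.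

Now the forecaster's reasoning. The forecaster pictured C11 attacking C10 in a cyclic transition state while the acid delivered H2 to N3. The forecaster reasoned that the acid would activate the imine by partial protonation. It reasoned that this would let a neutral enamine add without separating charge over a long distance. The forecaster judged that associated partners would lose little entropy at the ring-like transition state. It expected the free-energy correction to add only a small amount to the electronic barrier.

The geometry comes next. The forecaster expected substantial bonding in C10-C11 at the saddle, with charge not fully developed. The forecaster thought imine nitrogen a good proton acceptor. It expected H2 to be well advanced as C10-C11 forms, with H2-O2 stretched clearly beyond its normal length and close to shared.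

I write that down and turn to the calculation.

Behind both geometries and energies stands a neural network potential named OrbMol v2. One convention for the energies: counting starts at the complex of the two partners, in gas-phase free energy (298 K and 1 atm, low modes treated after Grimme).

The height comes first. The step carries a 16.5 kcal/mol barrier. The blind forecast of 14.0 kcal/mol for the barrier lies 2.5 kcal/mol under the calculated value. The step also comes with a -2.0 kcal/mol reaction energy between the minima at either end. A single conformer and arrangement of the partners was followed, and a lower one may exist.

Now the carbon-carbon bond. The product has C10-C11 measuring 1.57 Å at the path's end. The saddle point has C10-C11 of length 2.34 Å at the transition state. The guess of 2.05 Å for C10-C11 is 0.29 Å shorter than the calculated value.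

I need one more convention: GFN2-xTB provided the Wiberg bond orders. The saddle point shows a C10-C11 bond order of 0.23 at the saddle point, a C7-C11 bond order of 1.51 and an N5-C7 bond order of 1.26. On the imine side I note a C10-N3 bond order of 1.52. At the acid group I note an O2-C1 bond order of 1.31.

The nitrogen side of H2 is next. The saddle point shows an N3-H2 bond order of 0.53 and N3-H2 measuring 1.19 Å at the saddle point. The product has N3-H2 at 1.03 Å at the product end of the path.

I finish with the oxygen side. The reactant has H2-O2 of length 0.98 Å at the path's start. The saddle point shows an H2-O2 bond order of 0.33 in the transition structure and H2-O2 measuring 1.29 Å at the saddle. The forecast of 1.20 Å for H2-O2 is 0.09 Å shorter than the calculated value. The potential aims to copy ωB97M-V/def2-TZVPD. The energy of the saddle point was lowered by three tenths of a kcal/mol, to agree with DFT on like steps.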